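`COC(=O)[N-:8]/[N+:6](C)=[N:2]/C.N#CC[C:9]#[CH:3]>>COC(=O)[N:8]1[N:6](C)[N:2](C)[C:9](CC#N)=[CH:3]1`

`C/[N:2]=[N+:6](\C)[N-:8]C(=O)C(F)(F)F.N#CC[C:9]#[CH:3]>>C[N:2]1[N:6](C)[N:8](C(=O)C(F)(F)F)[CH:3]=[C:9]1CC#N`

One class holds both reactions shown: taken from left to right as drawn, either one is a 1,3-dipolar cycloaddition of an azimine to an alkyne.

One group differs between the two structures: the substituent on N8 of the azimine is a methoxycarbonyl group in the methoxycarbonyl member and a trifluoroacetyl group in the trifluoroacetyl member. The left-hand side of each reaction holds two molecules. One is the azimine, an open chain of three nitrogen atoms, N8, N6 and N2, with a formal negative charge on N8 and a formal positive charge on N6. The other, common to both members, is a terminal alkyne: C3 carries hydrogen, and C9 carries a methylene group that ends in a cyano group. The right-hand side of each reaction holds one molecule, a five-membered ring of N8, N6, N2, C9 and C3, with the formal charges gone. Two bonds form, N2-C9 and N8-C3, and these new bonds close the ring. The N2-N6 double bond of the azimine drops to a single bond, and the C9-C3 triple bond drops to a double bond. No bond between two atoms is gone from the right-hand side. The changed group stands directly on N8, an atom that acquires a new bond, on both sides of the reaction: in the product, N8 is the ring nitrogen bonded to C3 and N6.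

Reaction energies are ranked with their signs, the more negative being the lower, and not ranked at 1.0 kcal/mol or less apart; gas phase and electronic energy are common to the four reaction energies; reactants and products keep the structures optimised at B3LYP-D3(BJ)/def2-SVP, at whichever level their energy is computed; for both members the reaction energy is taken between the separate, relaxed molecules of the two sides, right-hand side less left-hand side.

Taken at B3LYP-D3(BJ)/def2-SVP, the reaction energy is -68.2 kcal/mol in the methoxycarbonyl member's case and -65.7 kcal/mol in the trifluoroacetyl member's; the difference comes to 2.5 kcal/mol, and the lower value belongs to the methoxycarbonyl member.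

At ωB97M-V/def2-TZVP, -66.4 kcal/mol is computed as the reaction energy of the methoxycarbonyl member, -62.8 kcal/mol as that of the trifluoroacetyl member; the methoxycarbonyl member's reaction energy is the lower of the two, by 3.6 kcal/mol.

The trifluoroacetyl member's reaction energy less the methoxycarbonyl member's equals the energy of an exchange on paper, in which the trifluoroacetyl member's reaction runs forwards and the methoxycarbonyl member's backwards.

The step from B3LYP-D3(BJ)/def2-SVP to ωB97M-V/def2-TZVP changes the reaction energy of the methoxycarbonyl member by +1.8 kcal/mol and that of the trifluoroacetyl member by +2.9 kcal/mol; the difference between the two changes by 1.1 kcal/mol, from +2.5 kcal/mol to +3.6 kcal/mol.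

For this class the count runs over 570 pairs, which draw on 377 reactions: 1.1 kcal/mol is the median size of a difference's change, 1.6 kcal/mol that of a reaction energy's shift; in eight pairs out of ten the change is 2.0 kcal/mol or less; 447 pairs can be ranked at B3LYP-D3(BJ)/def2-SVP, and at ωB97M-V/def2-TZVP the ranking is unchanged in 417, reversed in 1 and lost, as too close, in 29; this pair was itself counted.

If the pair is a new one of this class, the difference at ωB97M-V/def2-TZVP can be put equal to the one at B3LYP-D3(BJ)/def2-SVP, a rule that is off by 2.0 kcal/mol or less eight times out of ten; of the 447 ranked pairs the ranking survives in 417; the 1.1 kcal/mol of a difference compares with 1.6 kcal/mol for a reaction energy on its own: larger, though not double; whether either level is right in itself, these counts do not say.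

For this pair the rule is off by 1.1 kcal/mol, a miss within the 2.0 kcal/mol that covers eight pairs in ten; and the methoxycarbonyl member keeps the lower reaction energy from B3LYP-D3(BJ)/def2-SVP to ωB97M-V/def2-TZVP.

How often such an estimate holds was counted on some computed cases of the class; for further cases it may hold less often.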